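Here is the drawing I start from: `O=[C:8]1[CH:7]=[C:5](C2CCCC2)[CH2:3]1>>O=[C:8]=[CH:7][C:5](C1CCCC1)=[CH2:3]`. The left-hand compound is a ketone in a four-membered ring. Its carbonyl carbon is C8, bonded to C7, which carries one hydrogen, and to the methylene carbon C3. The cyclopentyl group sits on C5, the ring carbon bonded to both C7 and C3, and the ring double bond is C7-C5. Nothing else is attached to the ring.

Reading across the arrow, C8-C3 breaks. C7-C5 drops to a single bond, while C8-C7 and C5-C3 each rise to a double bond. The step drawn here, read from left to right, is an electrocyclic ring opening of a cyclobutenone to a vinylketene.

As a bench chemist, I want plain answers to a few questions. How long does C8-C3 get at the top of the path? The calculation goes from C8-C3 at 1.57 Å at the reactant end of the path to C8-C3 at 2.11 Å at the transition state.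

For the next numbers, charges are IAO charges and bond orders are Wiberg bond orders in the IAO basis, at B3LYP-D3(BJ)/def2-SVP. How far has the breaking bond come at that point? The calculation has a bond order of 0.44 for C8-C3 at the transition state, and C8-C3 has covered 56% of the way to its product bond order. What about the three ring bonds that stay? They stand at a bond order of 1.35 for C8-C7, a bond order of 1.33 for C5-C3 and a bond order of 1.38 for C7-C5. Where does this structure lie between reactant and product? This is a central transition state. Is there a pause along the way? Along the path the bonds change in one stage.

Which end of the breaking bond takes up charge? At the carbonyl end, the charge runs from 0.38 e on C8 at the reactant end of the path to 0.40 e on C8 at the transition state. At the methylene end, it runs from -0.31 e on C3 at the reactant end of the path to -0.39 e on C3 at the transition state.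

Now for what I care about when planning a reaction: how high is the climb, and where does the step end? One convention comes before those numbers: energies are given in free energy (low modes after Grimme, 1 atm) at ωB97M-V/def2-TZVP//B3LYP-D3(BJ)/def2-SVP in the gas phase, unless something else is named, and a barrier is counted from the minimum at the reactant end of the path. For the climb itself, the calculation gives a 26.9 kcal/mol barrier at ωB97M-V/def2-TZVP//B3LYP-D3(BJ)/def2-SVP in the gas phase, in free energy (low modes after Grimme, 1 atm), above the minimum at the reactant end of the path. The step closes with a -0.2 kcal/mol reaction energy at ωB97M-V/def2-TZVP//B3LYP-D3(BJ)/def2-SVP in the gas phase, in free energy (low modes after Grimme, 1 atm), between the minima at the two ends of the path.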